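Notes to self on the amine fragmentation: the blind forecast comes up front, then the calculation. What the forecaster could see: the two drawn sides of the reaction, the list of bonds that change, and the method. What it could not see: any energy, any length, any bond order from the calculation itself.

The structures come before anything else. The reactant is `C[CH2:8][NH:2][CH:7](C)[CH2:6]C`, a secondary amine with an ethyl group on one side of N2 and a sec-butyl group on the other. The products are `C/[CH:8]=[NH+:2]\[CH-:7]C` and `C[CH3:6]`. Reading the labels: C7-C6 breaks, which frees the ethyl end of the sec-butyl group. C8-H8 breaks on the other arm of the amine. C6-H8 forms, and that turns the departing fragment into ethane. What stays is drawn with a positive formal charge on N2 and a negative one on C7. C8-N2 rises to a double bond in the drawing. The reacting atoms H8, C8, N2, C7 and C6 form a ring of five atoms at the transition state.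

Now the reasoning of the forecast, in short. The forecaster reasoned that moving a hydrogen across a ring of this size should be geometrically awkward. It also thought, mistakenly, that the electronic reorganisation would be of the less favourable kind for a thermal process: with the nitrogen lone pair counted alongside the breaking σ bonds, it is of the thermally allowed kind. The forecaster judged the charge-separated product to lie high above the saturated amine, and it expected the strong new bond to hydrogen to pay back only part of the cost. From an energetically costly step through such a ring, the forecaster concluded that the transition state should look like the products. It therefore expected the carbon-carbon bond to be largely gone there and the hydrogen to be well on its way to C6. The barrier was expected to be very high and to sit only a little above the reaction energy.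

On to the calculation, geometry at the start. In the optimised reactant minimum I find a C7-C6 distance of 1.55 Å at the reactant end of the path, an ordinary starting point for the bond that has to go. The saddle point has a C7-C6 distance of 2.58 Å at the transition state. For this length, the forecast of 2.15 Å for C7-C6 was 0.43 Å too short.

The hydrogen is next. It starts from a C8-H8 distance of 1.11 Å at the reactant end of the path. At the saddle point the structure shows a C8-H8 distance of 1.33 Å at the transition state and a C6-H8 distance of 1.48 Å. The forecast of 1.45 Å for C8-H8 was 0.12 Å too long, which counts as a hit.

The vibration that carries the system over the top is worth a note: the frequency analysis has a single imaginary frequency of 1241i cm-1. Within that mode, of the stretching of the three forming and breaking bonds in the imaginary mode, C6-H8 makes up 55%, and of the stretching of the three forming and breaking bonds in the imaginary mode, C8-H8 makes up 45%. For the carbon-carbon bond, of the stretching of the three forming and breaking bonds in the imaginary mode, C7-C6 makes up 0%.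

Then the energy. The convention, noted once: what follows is electronic energy at B3LYP-D3(BJ)/def2-SVP in the gas phase wherever nothing else is named, with each barrier counted from the minimum at the reactant end of the path. The climb comes out as a 75.8 kcal/mol barrier in electronic energy above the minimum at the reactant end of the path at B3LYP-D3(BJ)/def2-SVP in the gas phase. Set against that number, the blind forecast of 78.0 kcal/mol for the barrier in electronic energy above the minimum at the reactant end of the path at B3LYP-D3(BJ)/def2-SVP in the gas phase was 2.2 kcal/mol too high. For the whole step the calculation finds a reaction energy in electronic energy between the minima at the two ends of the path at B3LYP-D3(BJ)/def2-SVP in the gas phase that comes to 40.5 kcal/mol. At this level the barrier sits further above the reaction energy than the forecaster expected.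

Finally, how far along is everything at the top? A definition is needed here: charges are IAO charges and bond orders are Wiberg bond orders in the IAO basis. The two bonds that break are left with a bond order of 0.33 for C7-C6 at the transition state and a bond order of 0.53 for C8-H8. The new bond to hydrogen has a bond order of 0.42 for C6-H8. Around nitrogen the analysis has a bond order of 1.36 for C7-N2 and a bond order of 1.10 for C8-N2. As progress, C7-C6 has made 67% of its change in bond order, while C8-H8 has made 44% of its change in bond order. Likewise C6-H8 has made 44% of its change in bond order. Over all of them, the three forming and breaking bonds have made 52% of their change in bond order on average. As to where the saddle point sits on the path, the blind forecast that the transition state would be late does not hold: the transition state is central. On the same geometries the more reliable ωB97M-V/def2-TZVP gives this step a barrier of 83.9 kcal/mol and a reaction energy of +47.5 kcal/mol.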